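On the reactant side stand diazomethane, a methylene group joined to two nitrogen atoms in a row, and an enal whose alkene carries two methyl groups at one end and the aldehyde group at the other: `[CH2:3]=[N+:4]=[N-:8].C[C:9](C)=[CH:1]C=O>>C[C:9]1(C)[CH2:3][N:4]=[N:8][C@@H:1]1C=O`. Two bonds form, C3-C9 and N8-C1, and they close a five-membered ring with a nitrogen-nitrogen double bond. Where the path begins, the two partners lie side by side in one complex.

Bond by bond, the Wiberg order (IAO basis, at B3LYP-D3(BJ)/def2-SVP) at the reactant end of the path, then at the transition state, then at the product end: C3-C9 0.00, 0.43, 0.97; N8-C1 0.00, 0.21, 0.94; C3-N4 1.49, 1.25, 1.00; C9-C1 1.74, 1.41, 0.96; N4-N8 2.33, 2.35, 1.97.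

C3-C9 joins the methylene carbon of diazomethane to the alkene carbon that bears the two methyl groups, whereas N8-C1 joins the terminal nitrogen to the alkene carbon next to the aldehyde group; among the bonds that form or break the one furthest along at the transition state is C3-C9, which forms, at 44% of its change in bond order; the one least far along is N8-C1, which forms, at 22%. The synchronicity at the transition state is 0.67: it is counted only over the bonds that form or break (C3-C9 and N8-C1), not over those that only change their order, and 1 would mean that all of them have gone through the same share of their change in bond order.

Again reactant end, transition state, product end of the path: the labelled atoms' IAO charges, at B3LYP-D3(BJ)/def2-SVP, in e: C3 -0.42, -0.27, -0.18; N4 0.23, 0.16, -0.09; N8 -0.17, -0.05, -0.12; C9 0.11, 0.07, 0.03; C1 -0.24, -0.26, -0.10.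

C3 is the methylene carbon, bonded in the drawing to two hydrogen atoms and to the central nitrogen N4, and among the labelled atoms C3 has become more positive by 0.15 e on the way to the transition state, more than any other. Most of the shift in charge on the labelled atoms comes after the transition state. The Wiberg orders of an atom's own changing bonds, summed at the reactant end of the path, then at the transition state, then at the product end: C3 (C3-C9 and C3-N4): 1.49, 1.68, 1.97, with a value at the transition state that is neither its lowest nor its highest by as much as 0.10.

For the ring closure through the five reacting atoms in the s-cis arrangement of the enal, the calculation gives a 13.4 kcal/mol barrier in electronic energy above the separated molecules at ωB97M-V/def2-TZVP//B3LYP-D3(BJ)/def2-SVP in the gas phase.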